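`C[N:3](C)[CH:4](C)C.N[C:9](O)=[O:8]`

Which atoms carry the changing bonds in this step, and what does its barrier come to?

Start with the ring: at the saddle point the reacting atoms N3, C9, O8 and C4 form a ring of four atoms. The reaction as drawn is `C[N:3](C)[CH:4](C)C.N[C:9](O)=[O:8]>>C[N:3](C)[C@:9](N)(O)[O:8][CH:4](C)C`. In this step, as in every member of its class, a carbon-nitrogen bond forms, a carbon-oxygen bond forms, a carbon-nitrogen bond breaks and a carbon-oxygen double bond becomes a single bond; the members are steps that start from two molecules, all from a public data set and recomputed here. The class takes in which changing bonds share an atom and leaves out all else in a structure; in size the members go up to 10 non-hydrogen atoms.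

Now take the two molecules one at a time. The first, `C[CH:4](C)[N:3](C)C`, is a tertiary amine. Its nitrogen, N3, carries no hydrogen; it bears two methyl groups and, through C4, an isopropyl group. C4 is the central carbon of that isopropyl group, and it bears two methyl groups and one hydrogen beside its bond to N3. The second molecule, `N[C:9](=[O:8])O`, is carbamic acid. Its only carbon, C9, bears an amino group, a hydroxyl group and the doubly bonded oxygen O8.

In this one step, N3-C9 forms, C4-O8 forms, C4-N3 breaks and C9-O8 drops to a single bond. The two molecules become a single product, `C[CH:4](C)[O:8][C@@:9](N)(O)[N:3](C)C`. What is new in it are the bonds joining C9 to N3 and O8 to C4. C9 now bears four different substituents: the amino group, the hydroxyl group, a dimethylamino group through N3 and an isopropoxy group through O8. It is drawn as a stereocentre. O8 now has two single bonds, one to C9 and one to C4, and C4 bears oxygen where it bore nitrogen.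

In this class two molecules meet at the saddle point; level, geometries and harmonic frequencies: B3LYP-D3(BJ)/def2-SVP; ideal gases, 298.15 K, 1 atm each; barriers count from the separated molecules. Three terms lead from the electronic barrier to the free energy of activation: zero-point energy, thermal enthalpy, and minus the temperature times the entropy, each as a change. This step's barrier: 69.4 kcal/mol in electronic energy, 82.7 kcal/mol in free energy; the correction is +13.3 kcal/mol. Two molecules become one unit at the saddle point, so free motion turns into vibration: the entropy term alone comes to +14.1 kcal/mol. Four in five of 120 counted steps of the class show a correction from +11.8 kcal/mol to +15.4 kcal/mol, median +14.0 kcal/mol; this step's correction lies inside that range. An estimate for a further step of the class: its electronic barrier and 14.0 kcal/mol on top, give or take 2.2 kcal/mol; at least four counted steps in five bear that out. Here: 69.4 kcal/mol plus 14.0 kcal/mol makes 83.4 kcal/mol, against 82.7 kcal/mol computed: 0.7 kcal/mol apart, inside the margin.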